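What could the forecaster see, and what was hidden from it? It saw two drawn structures, `[OH-:9]` and `C[CH2:7][Cl:6]`, and the products `C[CH2:7][OH:9]` and `[Cl-:6]`. It was told that O9-C7 forms and that C7-Cl6 breaks. It was told the method and the surroundings. It saw no energy, no length and no charge from the calculation. To fix the names that are used below: partner A is `[OH-:9]`, which bears O9, and partner B is `C[CH2:7][Cl:6]`, which bears Cl6 and C7.

From the drawing alone, C7 carries one methyl group, two hydrogen atoms and the chlorine atom Cl6, and O9 bears the formal negative charge.

How did the forecaster get from there to a barrier? The forecaster reasoned that a strong nucleophile and a good leaving group should make the step release a great deal of energy. It reasoned that a continuum would stabilise the small anion only through its dielectric, so the spread-out charge of the transition state should give up a limited amount of that stabilisation. It expected the methyl neighbour to add only slightly to the climb. The forecaster thought that tightening the complex into one transition structure would cost something as well, and it guessed a barrier of middling height from these considerations.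

How did it get to the look of the saddle point? The forecaster argued that such a nucleophile in such an energy-releasing step should meet its transition state before the midpoint of the bond exchange. It expected the bond to chlorine to be stretched beyond its resting length yet still largely intact. It expected the oxygen atom to stand at a distance clearly beyond that of an ordinary single bond to carbon. The forecaster concluded that the transition state would be early.

Now the calculation, one question at a time. What must be known to begin with is whether there is one event or several, and the path has a single stage. The saddle point on it carries a single imaginary frequency of 445i cm-1.

Where does the oxygen atom stand at that point? The optimised structure has O9-C7 at 2.34 Å at the transition state, against O9-C7 at 1.43 Å at the product end of the path. On this distance, the blind forecast of 2.05 Å for O9-C7 at the transition state is 0.29 Å shorter than the calculated value.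

And what of the bond to chlorine? It starts with C7-Cl6 at 1.84 Å at the reactant end of the path, and the saddle point shows C7-Cl6 at 2.22 Å at the transition state. The forecast of 2.35 Å for C7-Cl6 is 0.13 Å longer than the calculated value and counts as a hit.

Lengths alone do not say how much bonding has changed hands, and a measure is needed: by bond order is meant the Wiberg bond order in the IAO basis, by charge the IAO charge, at B3LYP-D3(BJ)/ma-def2-SVP (with p functions on hydrogen). By that measure, O9-C7 stands at 27% of its change in bond order at the transition state, and C7-Cl6 stands at 42% of its change in bond order. Averaged, the two forming and breaking bonds have made 34% of their change in bond order on average. Regarding the position of the transition state, the blind forecast that the transition state would be early holds: the saddle point is early.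

Has charge moved between the two molecules by then? The analysis finds that partner A has given up 0.20 e of charge at the transition state. On the leaving atom the calculation shows Cl6 with a charge of -0.20 e at the reactant end of the path and Cl6 with a charge of -0.58 e at the transition state.

The remaining question is how high the climb is, and that needs a convention: energies are given in free energy (low modes after Grimme, 1 atm) at ωB97M-V/def2-TZVP//B3LYP-D3(BJ)/ma-def2-SVP (with p functions on hydrogen) in a conductor-like polarizable continuum model of acetonitrile, unless something else is named, and a barrier is counted from the complex of the two partners; the geometries were optimised in that medium too. Where does the cost arise? A split into parts is available from the separated molecules, and there the 0.0 kcal/mol of electronic energy to distort partner A, the 13.7 kcal/mol of electronic energy to distort partner B and the electronic interaction energy of -4.3 kcal/mol between them add up to the barrier of 9.4 kcal/mol in electronic energy above the separated molecules at B3LYP-D3(BJ)/ma-def2-SVP (with p functions on hydrogen) in a conductor-like polarizable continuum model of acetonitrile. What lies at the other end of the path is a reaction energy of -43.7 kcal/mol in free energy (low modes after Grimme, 1 atm) between the minima at the two ends of the path at ωB97M-V/def2-TZVP//B3LYP-D3(BJ)/ma-def2-SVP (with p functions on hydrogen) in a conductor-like polarizable continuum model of acetonitrile. From the complex, the calculation gives a 13.2 kcal/mol barrier in free energy (low modes after Grimme, 1 atm) above the complex of the two partners at ωB97M-V/def2-TZVP//B3LYP-D3(BJ)/ma-def2-SVP (with p functions on hydrogen) in a conductor-like polarizable continuum model of acetonitrile. As to that height, the blind forecast of 17.0 kcal/mol for the barrier in free energy (low modes after Grimme, 1 atm) above the complex of the two partners at ωB97M-V/def2-TZVP//B3LYP-D3(BJ)/ma-def2-SVP (with p functions on hydrogen) in a conductor-like polarizable continuum model of acetonitrile lies 3.8 kcal/mol over the calculated value.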